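When `[CH2:2]=[CH:7][C:1](=[CH2:4])C` meets `CC/[CH:8]=[N:5]/C`, which end of the diene ends up on nitrogen, and does it count for the barrier whether the ethyl group goes endo or exo? The diene has four carbons in a row, C2, C7, C1 and C4, with the methyl group on C1, so its two ends are not alike. C2 is bonded to C7, which carries a hydrogen, and C4 is bonded to C1, which carries the methyl group. The partner has a carbon-nitrogen double bond, C8-N5, with the ethyl group on C8 and a methyl group on N5. Drawn for one path, the reaction is `C[C:1]([CH:7]=[CH2:2])=[CH2:4].CC/[CH:8]=[N:5]/C>>CC[C@@H:8]1[CH2:4][C:1](C)=[CH:7][CH2:2][N:5]1C`.

Whichever way the two molecules meet, C8 takes one diene end and N5 takes the other, and a six-membered ring closes. That gives two bond patterns. On the meta paths, C4-C8 forms and C2-N5 forms, and the product is `CC[C@@H:8]1[CH2:4][C:1](C)=[CH:7][CH2:2][N:5]1C`. On the para paths, C2-C8 forms and C4-N5 forms, and the product is `CC[C@@H:8]1[CH2:2][CH:7]=[C:1](C)[CH2:4][N:5]1C`. In both patterns C1-C7 rises to a double bond, C4-C1 drops to a single bond, C7-C2 drops to a single bond and C8-N5 drops to a single bond. Each pattern comes in an endo and an exo form, with the ethyl group as the reference group. That makes four paths from the same two molecules: endo meta, exo para, endo para and exo meta. At the transition state of each, the reacting atoms form a ring of six atoms. Two questions stay open. Does the choice of diene end separate the paths, or the choice of endo or exo? And what at the transition state goes along with the barrier?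

Start with the new bonds. Going through the paths, the optimised structures have lengths of 2.21 Å for C4-C8 and 2.05 Å for C2-N5 at the transition state of the endo meta path. Next come lengths of 2.31 Å for C2-C8 and 1.99 Å for C4-N5 at the transition state of the exo para path. Then come lengths of 2.20 Å for C2-C8 and 2.09 Å for C4-N5 at the transition state of the endo para path. The fourth set is lengths of 2.35 Å for C4-C8 and 1.97 Å for C2-N5 at the transition state of the exo meta path.

How high does each path go? For all that comes, unless the sentence names something else, read every energy as electronic energy at ωB97M-V/def2-TZVP on geometries from B3LYP-D3(BJ)/def2-SVP in the gas phase and every barrier as measured from the separated molecules. Side by side, in rising order of the barrier in electronic energy above the separated molecules at ωB97M-V/def2-TZVP//B3LYP-D3(BJ)/def2-SVP in the gas phase: the exo meta path, 25.5 kcal/mol, and the exo para path, 26.4 kcal/mol, about the same; the endo meta path, 27.5 kcal/mol; the endo para path, 29.2 kcal/mol. Within the exo pair, the barrier in electronic energy above the separated molecules at ωB97M-V/def2-TZVP//B3LYP-D3(BJ)/def2-SVP in the gas phase of the exo para path and that of the exo meta path lie 0.9 kcal/mol apart, which counts as about the same. The exo meta path and the exo para path lie too close to name a winner. Among the meta paths, the barrier in electronic energy above the separated molecules at ωB97M-V/def2-TZVP//B3LYP-D3(BJ)/def2-SVP in the gas phase of the endo meta path lies 2.0 kcal/mol above that of the exo meta path. Across the whole set, the barrier in electronic energy above the separated molecules at ωB97M-V/def2-TZVP//B3LYP-D3(BJ)/def2-SVP in the gas phase of the exo meta path lies 3.7 kcal/mol below that of the endo para path. And the products? In rising order of the reaction energy in electronic energy between the separate, relaxed molecules of the two sides at ωB97M-V/def2-TZVP//B3LYP-D3(BJ)/def2-SVP in the gas phase: the exo meta path, -32.4 kcal/mol, and the exo para path, -32.4 kcal/mol, and the endo meta path, -32.3 kcal/mol, and the endo para path, -32.3 kcal/mol, about the same.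

Now to the transition states themselves: by bond order is meant the Wiberg bond order in the IAO basis, by charge the IAO charge, at B3LYP-D3(BJ)/def2-SVP. How far has each path come? On the endo side, the transition state of the endo meta path is central, and C2-N5 and C4-C8 are about equally far along at the transition state of the endo meta path. The transition state of the endo para path is early, and C4-N5 and C2-C8 are about equally far along at the transition state of the endo para path. On the exo side, the transition state of the exo para path is early, and the transition state of the exo meta path is early.

N5 takes a new bond on every path, and its charge is the next thing to read. Across the four transition states, in rising order of the charge on N5 at the transition state: the endo meta path, -0.27 e, and the endo para path, -0.27 e, about the same; the exo para path, -0.24 e, and the exo meta path, -0.23 e, about the same. Does the charge on N5 go with the barrier?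

Among the four paths, in every pair that differs in both, the lower barrier in electronic energy above the separated molecules at ωB97M-V/def2-TZVP//B3LYP-D3(BJ)/def2-SVP in the gas phase goes with the less negative charge on N5 at the transition state; in one further pair the barrier differs though that charge does not.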